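Two bonds have to be made and one broken in `Fc1ccc([C:8]#[CH:5])cc1.C[B:7](C)[Cl:9]>>C[B:7](C)/[C:8](c1ccc(F)cc1)=[CH:5]\[Cl:9]`: C8-B7 and C5-Cl9 form, B7-Cl9 breaks. C8 carries the fluorophenyl ring and C5 carries a hydrogen, while boron keeps its two methyl groups on both sides of the arrow. The bond C8-C5 is drawn triple on the left and double on the right. The step drawn here, read from left to right, is a haloboration of an alkyne, boron and the halogen adding to one side over four centres. The four centres are C8, C5, B7 and Cl9.

Where do the structures come from? The saddle point of this step and the minima on both sides were optimised at B3LYP-D3(BJ)/def2-SVP. Every other level named below is a single point on those geometries. Two questions are open: how high is the barrier, and how far does that number differ from level to level?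

The first question goes to the level of the geometry itself. Here the level is B3LYP-D3(BJ)/def2-SVP in the gas phase, energies are told in electronic energy and a barrier is measured from the separated molecules, save where something else is named. The calculation gives a barrier of 18.3 kcal/mol in electronic energy above the separated molecules at B3LYP-D3(BJ)/def2-SVP in the gas phase. For the whole step, from the two molecules on the left to the one on the right, it has a reaction energy of -11.9 kcal/mol in electronic energy between the separate, relaxed molecules of the two sides at B3LYP-D3(BJ)/def2-SVP in the gas phase.

What comes out when the basis set is exchanged and the functional stays? On those geometries the first such exchange yields a barrier of 17.1 kcal/mol in electronic energy above the separated molecules at B3LYP-D3(BJ)/6-31G(d)//B3LYP-D3(BJ)/def2-SVP in the gas phase. The whole step comes to a reaction energy of -13.3 kcal/mol in electronic energy between the separate, relaxed molecules of the two sides at B3LYP-D3(BJ)/6-31G(d)//B3LYP-D3(BJ)/def2-SVP in the gas phase. Going from B3LYP-D3(BJ)/def2-SVP to B3LYP-D3(BJ)/6-31G(d)//B3LYP-D3(BJ)/def2-SVP, in electronic energy in the gas phase, lowers the barrier, counted from the separated molecules, by 1.2 kcal/mol.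

And with the third basis set in this family? On the same geometries the answer is a barrier of 21.5 kcal/mol in electronic energy above the separated molecules at B3LYP-D3(BJ)/def2-TZVP//B3LYP-D3(BJ)/def2-SVP in the gas phase. Beside it stands a reaction energy of -9.0 kcal/mol in electronic energy between the separate, relaxed molecules of the two sides at B3LYP-D3(BJ)/def2-TZVP//B3LYP-D3(BJ)/def2-SVP in the gas phase. Going from B3LYP-D3(BJ)/def2-SVP to B3LYP-D3(BJ)/def2-TZVP//B3LYP-D3(BJ)/def2-SVP, in electronic energy in the gas phase, raises the barrier, counted from the separated molecules, by 3.2 kcal/mol.

Now a second functional takes over, on the same geometries, and the two basis sets come round again. With the first of them the calculation has a barrier of 19.9 kcal/mol in electronic energy above the separated molecules at M06-2X/6-31G(d)//B3LYP-D3(BJ)/def2-SVP in the gas phase. The step as a whole stands at a reaction energy of -11.1 kcal/mol in electronic energy between the separate, relaxed molecules of the two sides at M06-2X/6-31G(d)//B3LYP-D3(BJ)/def2-SVP in the gas phase. Going from B3LYP-D3(BJ)/def2-SVP to M06-2X/6-31G(d)//B3LYP-D3(BJ)/def2-SVP, in electronic energy in the gas phase, raises the barrier, counted from the separated molecules, by 1.6 kcal/mol.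

What does the other basis set give with this second functional? On those geometries the calculation brings a barrier of 23.0 kcal/mol in electronic energy above the separated molecules at M06-2X/def2-TZVP//B3LYP-D3(BJ)/def2-SVP in the gas phase. For the whole step it brings a reaction energy of -7.8 kcal/mol in electronic energy between the separate, relaxed molecules of the two sides at M06-2X/def2-TZVP//B3LYP-D3(BJ)/def2-SVP in the gas phase. Going from B3LYP-D3(BJ)/def2-SVP to M06-2X/def2-TZVP//B3LYP-D3(BJ)/def2-SVP, in electronic energy in the gas phase, raises the barrier, counted from the separated molecules, by 4.7 kcal/mol.

One functional remains, and it comes with one basis set. What comes out there? On the same geometries the result is a barrier of 20.9 kcal/mol in electronic energy above the separated molecules at ωB97M-V/def2-TZVP//B3LYP-D3(BJ)/def2-SVP in the gas phase. The step from left to right comes to a reaction energy of -9.2 kcal/mol in electronic energy between the separate, relaxed molecules of the two sides at ωB97M-V/def2-TZVP//B3LYP-D3(BJ)/def2-SVP in the gas phase. Going from B3LYP-D3(BJ)/def2-SVP to ωB97M-V/def2-TZVP//B3LYP-D3(BJ)/def2-SVP, in electronic energy in the gas phase, raises the barrier, counted from the separated molecules, by 2.6 kcal/mol.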